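What has to be made and broken among the labelled atoms of `C=[C:6](C)[CH:3](C)[CH2:5][CH:4]=O>>C[CH:3]=[CH2:5].C=[C:6](C)[CH:4]=O`? Steps of two public data sets, computed anew, with the same pattern of forming, breaking and order-changing bonds between the same elements make up its class.

One bond forms, C6-C4. Two bonds break, C3-C6 and C5-C4. C3-C5 stays in place and rises to a double bond. The carbon-oxygen double bond at C4 and the carbon-carbon double bond at C6 are drawn on both sides of the arrow, and neither is among the bonds that change.

What is the starting molecule? `C=[C:6](C)[CH:3](C)[CH2:5][CH:4]=O` is a neutral, open-chain aldehyde with a chain of five carbons. The chain runs from the aldehyde carbon C4 through C5 and C3 to C6, and it ends in a methylene group doubly bonded to C6.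

What sits at the reacting atoms? All four are carbon. C4 bears the aldehyde oxygen and one hydrogen. C5 is a methylene carbon with two hydrogens. C3 bears one hydrogen and a methyl group. C6 bears a methyl group and the doubly bonded methylene group, and it has no hydrogen.

How are these atoms arranged at the saddle point? There, C3, C5, C4 and C6 form a ring of four atoms, and the four bonds that change are its edges.

What comes out? The one molecule gives two. `[CH2:5]=[CH:3]C` is propene, with its new double bond at C3-C5 and the methyl group on C3. `C=[C:6](C)[CH:4]=O` is methacrolein, whose new C6-C4 bond puts the aldehyde carbon directly on the alkene carbon C6.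

Both barriers are electronic energies in the gas phase, counted from the minimum at the reactant end of the path, on geometries from B3LYP-D3(BJ)/def2-SVP.

The barrier of this step: 85.8 kcal/mol at M06-2X/def2-TZVP; 86.7 kcal/mol at ωB97M-V/def2-TZVP; the move, +0.9 kcal/mol. The 413 steps of its class computed alike show +0.6 kcal/mol in the median for that change, eight of ten between -0.9 kcal/mol and +1.7 kcal/mol: this step lies inside that span. What to allow for on a next step of this class computed alike: 1.5 kcal/mol around the barrier at M06-2X/def2-TZVP with the class's median added, as in eight of ten or more of these steps. For this step the sum is 86.4 kcal/mol and the barrier at ωB97M-V/def2-TZVP 86.7 kcal/mol: 0.3 kcal/mol apart, within the allowance; taken as it is, the barrier at M06-2X/def2-TZVP misses that at ωB97M-V/def2-TZVP by 0.9 kcal/mol; this step is one of the 413 steps counted.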